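`CC(C)(C)[C:5]([CH:9]=[CH2:6])=[CH2:7].N#C[C:1]#[CH:4]`

What is the barrier of this step, and how does its number depend on where it is counted from, on the level of theory and on the medium?

The tert-butyl group sits on C5 of `CC(C)(C)[C:5]([CH:9]=[CH2:6])=[CH2:7]`, and C5 also carries the methylene end C7 and C9, which in turn carries the methylene end C6. The cyano group sits on C1 of `N#C[C:1]#[CH:4]`, and C4 carries a hydrogen. The whole step reads `CC(C)(C)[C:5]([CH:9]=[CH2:6])=[CH2:7].N#C[C:1]#[CH:4]>>CC(C)(C)[C:5]1=[CH:9][CH2:6][C:1](C#N)=[CH:4][CH2:7]1`. The step drawn here, read from left to right, is a Diels-Alder reaction with an alkyne as the dienophile. Two bonds form, C6-C1 and C7-C4. C9-C5 rises to a double bond, C6-C9 and C5-C7 drop to single bonds, and C1-C4 goes from triple to double. The product holds one six-membered ring.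

The forecaster reasoned that the cyano group should lower the empty orbital of the alkyne. It expected a barrier typical of an activated alkyne meeting a substituted butadiene. The forecaster reasoned that trading two pi bonds for two sigma bonds should release energy. It mistakenly thought the release would be smaller than with an alkene, since an alkyne would give up only one of its two pi systems; in fact an alkyne generally releases more, as the pi bond it gives up is weaker than an alkene's.

Unless something else is named, barriers are counted from the separated molecules and given in electronic energy, in the gas phase, at ωB97M-V/def2-TZVP//B3LYP-D3(BJ)/def2-SVP. The calculation arrives at a 17.6 kcal/mol barrier at ωB97M-V/def2-TZVP//B3LYP-D3(BJ)/def2-SVP in the gas phase, in electronic energy, above the separated molecules. The blind forecast of 19.0 kcal/mol for the barrier in electronic energy above the separated molecules at ωB97M-V/def2-TZVP//B3LYP-D3(BJ)/def2-SVP in the gas phase was 1.4 kcal/mol too high, which counts as a hit.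

The two partners also form a complex, a starting point of its own, and from there the saddle point stands at a 20.8 kcal/mol barrier at ωB97M-V/def2-TZVP//B3LYP-D3(BJ)/def2-SVP in the gas phase, in electronic energy, above the complex of the two partners. How far apart do the two zeros lie? Counted from the complex of the two partners the barrier in electronic energy at B3LYP-D3(BJ)/def2-SVP in the gas phase is 4.3 kcal/mol higher than counted from the separated molecules. One caution: in a basis of this size each partner borrows the other's basis functions once the two are close, which lowers the complex and the transition state by a few kcal/mol against the separated molecules (basis-set superposition).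

The next question is the level of theory, with the geometries kept throughout. The barrier in electronic energy above the separated molecules in the gas phase, always with the saddle point and the minima on both sides as optimised at B3LYP-D3(BJ)/def2-SVP, comes to 10.3 kcal/mol at B3LYP-D3(BJ)/def2-SVP, 14.1 kcal/mol at M06-2X/6-31G(d), 16.8 kcal/mol at M06-2X/def2-TZVP, 17.5 kcal/mol at ωB97X-D/def2-TZVP and 17.6 kcal/mol at ωB97M-V/def2-TZVP. Taken one at a time, from B3LYP-D3(BJ)/def2-SVP to M06-2X/6-31G(d)//B3LYP-D3(BJ)/def2-SVP the barrier, counted from the separated molecules, rises by 3.8 kcal/mol; both barriers are in electronic energy in the gas phase. In the same comparison, from B3LYP-D3(BJ)/def2-SVP to M06-2X/def2-TZVP//B3LYP-D3(BJ)/def2-SVP the barrier, counted from the separated molecules, rises by 6.5 kcal/mol; both barriers are in electronic energy in the gas phase. And in the final one, from B3LYP-D3(BJ)/def2-SVP to ωB97X-D/def2-TZVP//B3LYP-D3(BJ)/def2-SVP the barrier, counted from the separated molecules, rises by 7.2 kcal/mol; both barriers are in electronic energy in the gas phase.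

The medium comes next. Going from the gas phase to a conductor-like polarizable continuum model of acetonitrile at B3LYP-D3(BJ)/def2-SVP, in electronic energy, lowers the barrier, counted from the separated molecules, by 1.1 kcal/mol; going from the gas phase to the SMD (solvation model based on density) continuum model of acetonitrile at B3LYP-D3(BJ)/def2-SVP, in electronic energy, lowers the barrier, counted from the separated molecules, by 1.9 kcal/mol. For the other solvent, going from the gas phase to a conductor-like polarizable continuum model of toluene at B3LYP-D3(BJ)/def2-SVP, in electronic energy, moves the barrier, counted from the separated molecules, by 0.5 kcal/mol: the two values count as about the same; going from the gas phase to the SMD (solvation model based on density) continuum model of toluene at B3LYP-D3(BJ)/def2-SVP, in electronic energy, moves the barrier, counted from the separated molecules, by 0.9 kcal/mol: the two values count as about the same.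

That leaves where the step leads. The path ends with a -67.6 kcal/mol reaction energy at ωB97M-V/def2-TZVP//B3LYP-D3(BJ)/def2-SVP in the gas phase, in electronic energy, between the minima at the two ends of the path. It also shows a -67.4 kcal/mol reaction energy at B3LYP-D3(BJ)/def2-SVP in the gas phase, in electronic energy, between the minima at the two ends of the path. The two sides yield a -70.7 kcal/mol reaction energy at ωB97M-V/def2-TZVP//B3LYP-D3(BJ)/def2-SVP in the gas phase, in electronic energy, between the separate, relaxed molecules of the two sides. The blind forecast of -48.0 kcal/mol for the reaction energy in electronic energy between the separate, relaxed molecules of the two sides at ωB97M-V/def2-TZVP//B3LYP-D3(BJ)/def2-SVP in the gas phase was 22.7 kcal/mol too high.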